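I look at what sits on the reacting atoms. The first partner is `C[CH:7]=[N+:2]=[N-:9]`. C7 carries a methyl group and one hydrogen. N2 stands in the middle of the chain and N9 at its end, and N9 carries nothing. The second partner is `CC(C)(C)[C:8]#[C:6]C`. C8 and C6 are joined by a triple bond. C8 carries a tert-butyl group and C6 a methyl group. So both alkyne carbons bear plain alkyl groups, one of them branched.

The chain has two ends and the triple bond has two ends, so I see two ways to join them. I write out path 2: `C[CH:7]=[N+:2]=[N-:9].CC(C)(C)[C:8]#[C:6]C>>CC(C)(C)[C:8]1=[C:6](C)[N:9]=[N:2][C@H:7]1C`. Here C7-C8 forms and N9-C6 forms. That joins C7, with its methyl group, to the carbon with the tert-butyl group. Now path 1: `C[CH:7]=[N+:2]=[N-:9].CC(C)(C)[C:8]#[C:6]C>>CC(C)(C)[C:8]1=[C:6](C)[C@@H:7](C)[N:2]=[N:9]1`. Here C7-C6 forms and N9-C8 forms. That joins the bare N9 to the carbon with the tert-butyl group, and C7 to the carbon with the methyl group. Both products are rings of five atoms. In both, C7-N2 drops to a single bond and C6-C8 drops to a double bond.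

What would the structures alone lead one to expect? The forecaster reasoned that C6 and C8 would differ little in electronic terms. It thought that size would decide between the paths. The forecaster expected that path 2 would bring the methyl group on C7 into close contact with the three methyls of the tert-butyl group. The forecaster expected that path 1 would have the lower barrier. It also guessed a size for the gap between the two barriers.

Now the energies. What follows is electronic energy at ωB97M-V/def2-TZVP on geometries from B3LYP-D3(BJ)/def2-SVP in the gas phase, with each barrier counted from the complex of the two partners, wherever nothing else is named. The blind forecast that path 1 would have the lower barrier holds: the barrier in electronic energy above the complex of the two partners at ωB97M-V/def2-TZVP//B3LYP-D3(BJ)/def2-SVP in the gas phase on path 2, 22.9 kcal/mol, is higher than that on path 1, 21.1 kcal/mol. On the size of the gap, the blind forecast of 2.5 kcal/mol for the gap by which path 1 would lie below the other, both barriers taken in electronic energy above the complex of the two partners at ωB97M-V/def2-TZVP//B3LYP-D3(BJ)/def2-SVP in the gas phase, came out 0.7 kcal/mol too large, which counts as a hit.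

Next I go to the saddle points. At each one the reacting atoms form a ring of five atoms. By bond order is meant the Wiberg bond order in the IAO basis, by charge the IAO charge, at B3LYP-D3(BJ)/def2-SVP. Where on the path do they stand? The transition state is early in both paths.

I take path 2 again. Its saddle point shows lengths of 2.35 Å for C7-C8 and 2.29 Å for N9-C6 at the transition state of path 2. Its alkyne carbons carry -0.11 e on C8 and -0.07 e on C6. Path 1 comes next. Its saddle point shows lengths of 2.29 Å for C7-C6 and 2.36 Å for N9-C8 at the transition state of path 1. Its alkyne carbons carry -0.09 e on C6 and -0.09 e on C8. I check the two ends of the chain as well. The two paths are about the same in the charge on C7 and the charge on N9, all at the transition state.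

Now I commit on the fork. Path 1 is favoured over path 2, of the paths computed. By the barriers, the barrier in electronic energy above the complex of the two partners at ωB97M-V/def2-TZVP//B3LYP-D3(BJ)/def2-SVP in the gas phase of path 2 lies 1.8 kcal/mol above that of path 1.

I turn to the two ring products. The reaction energy in electronic energy between the minima at the two ends of the path at ωB97M-V/def2-TZVP//B3LYP-D3(BJ)/def2-SVP in the gas phase on path 2, -51.1 kcal/mol, is higher than that on path 1, -52.7 kcal/mol.

One more look at the barriers. Path 2 has a barrier on path 2 of 21.3 kcal/mol in electronic energy above the complex of the two partners at B3LYP-D3(BJ)/def2-SVP in the gas phase. Path 1 has a barrier on path 1 of 19.4 kcal/mol in electronic energy above the complex of the two partners at B3LYP-D3(BJ)/def2-SVP in the gas phase.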